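`Cl[C:5]1=[CH:3][CH:8]=[CH:9]C1.C=C[CH:4]=[O:7]`

Start with the bonds. C9-C4 forms. C5-O7 forms. Those are the two new bonds, and nothing breaks outright.

Who brings what? The ring compound `Cl[C:5]1=[CH:3][CH:8]=[CH:9]C1` carries the chlorine on C5 and offers the chain C5, C3, C8, C9. The aldehyde `C=C[CH:4]=[O:7]` offers C4 and O7, its carbonyl group; the vinyl group on C4 stays as it is drawn. I write the whole step down: `Cl[C:5]1=[CH:3][CH:8]=[CH:9]C1.C=C[CH:4]=[O:7]>>C=C[C@@H:4]1[C@@H:9]2C[C@@:5](Cl)([CH:3]=[CH:8]2)[O:7]1`.

Now the rest of the bookkeeping. C9-C8 drops to a single bond. C3-C5 drops to a single bond. C4-O7 drops to a single bond. C8-C3 rises to a double bond. Six reacting atoms, six bonds that change. At the transition state the reacting atoms form a ring of six atoms, and its shape is exo. The product `C=C[C@H:4]1[O:7][C@:5]2(Cl)[CH:3]=[CH:8][C@H:9]1C2` is bicyclic, with O7 as a bridge atom next to the carbon that holds the chlorine.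

How high is the saddle point? And what does that question mean until I fix how the energy is counted? I fix it now: what follows is electronic energy at ωB97M-V/def2-TZVP on geometries from B3LYP-D3(BJ)/def2-SVP in the gas phase wherever nothing else is named, with each barrier counted from the separated molecules.

With that settled, the calculation gives a barrier of 22.1 kcal/mol in electronic energy above the separated molecules at ωB97M-V/def2-TZVP//B3LYP-D3(BJ)/def2-SVP in the gas phase.

Is that the one number for this saddle point? What do other levels return on the same geometries? Side by side: on the geometries optimised at B3LYP-D3(BJ)/def2-SVP, the saddle point's and those of the minima on both sides, the barrier in electronic energy above the separated molecules in the gas phase comes to 19.6 kcal/mol at B3LYP-D3(BJ)/def2-SVP, 16.1 kcal/mol at PBE0-D3(BJ)/def2-SVP, 25.2 kcal/mol at ωB97X-D/def2-TZVP and 22.1 kcal/mol at ωB97M-V/def2-TZVP.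

I take the shifts one at a time, against the level of the geometry itself. One way, set against B3LYP-D3(BJ)/def2-SVP, PBE0-D3(BJ)/def2-SVP//B3LYP-D3(BJ)/def2-SVP lowers the barrier, counted from the separated molecules, by 3.5 kcal/mol, both in electronic energy in the gas phase. The other way, set against B3LYP-D3(BJ)/def2-SVP, ωB97X-D/def2-TZVP//B3LYP-D3(BJ)/def2-SVP raises the barrier, counted from the separated molecules, by 5.6 kcal/mol, both in electronic energy in the gas phase.

Same saddle point, four values. I keep each tied to its level and move on.

What does a medium around the molecules do? I go through the surroundings one by one. To begin, going from the gas phase to a conductor-like polarizable continuum model of toluene at B3LYP-D3(BJ)/def2-SVP, in electronic energy, moves the barrier, counted from the separated molecules, by 0.4 kcal/mol, which counts as about the same. Next, going from the gas phase to the SMD (solvation model based on density) continuum model of toluene at B3LYP-D3(BJ)/def2-SVP, in electronic energy, raises the barrier, counted from the separated molecules, by 1.3 kcal/mol.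

Two remain. Here going from the gas phase to a conductor-like polarizable continuum model of acetonitrile at B3LYP-D3(BJ)/def2-SVP, in electronic energy, moves the barrier, counted from the separated molecules, by 0.7 kcal/mol, which counts as about the same. Finally, going from the gas phase to the SMD (solvation model based on density) continuum model of acetonitrile at B3LYP-D3(BJ)/def2-SVP, in electronic energy, raises the barrier, counted from the separated molecules, by 1.1 kcal/mol.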